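In `N/[CH:6]=[C:5](\N)[CH2:9][CH:7]=O>>N[CH:6]1[C:5](N)([CH:7]=O)[CH2:9]1`, the bonds to be made are C9-C6 and C5-C7, and the bond to be broken is C9-C7. The steps of its class are taken from two public data sets and computed anew: those in which the same pattern of bonds between the same elements forms, breaks and changes in order. The reactant is an open chain of four carbons with an aldehyde at one end. C7 is the aldehyde carbon: it carries the oxygen through a carbon-oxygen double bond, along with one hydrogen and its single link to C9. C9 is a methylene carbon with two hydrogens, joined to C7 on one side and to C5 on the other. C5 and C6 are the two carbons of the alkene, and each bears one amino group. C5 carries no hydrogen: its neighbours are C6, C9 and the nitrogen of its amino group. C6 carries one hydrogen beside its amino group. Reactant and product are isomers, so no atom comes in and no atom leaves. In this step C7 parts from C9 and bonds to C5, while C9 bonds to C6 and keeps its link to C5. C5-C6 drops to a single bond. The aldehyde group itself and both amino groups are drawn unchanged on the two sides. At the saddle point the reacting atoms C5, C6, C7 and C9 form a ring of four atoms. The product holds a new three-membered ring made of C5, C6 and C9. In that ring C5 bears its amino group and the aldehyde group, C6 bears its amino group and one hydrogen, and C9 bears its two hydrogens. The geometries come from B3LYP-D3(BJ)/def2-SVP; the barriers, electronic energies in the gas phase, count from the minimum at the reactant end of the path. 64.5 kcal/mol at B3LYP/def2-SVP, 64.4 kcal/mol at B3LYP-D3(BJ)/def2-SVP: this step's barrier moves by -0.1 kcal/mol between the two. The 256 steps of its class computed alike show -0.5 kcal/mol in the median for that change, eight of ten between -1.8 kcal/mol and +0.2 kcal/mol: this step lies inside that span. Between B3LYP/def2-SVP and B3LYP-D3(BJ)/def2-SVP the class's median move is small, -0.5 kcal/mol: on a next step of this class computed alike it is the allowance that counts: 1.3 kcal/mol around the barrier at B3LYP/def2-SVP with the median added, as in eight of ten or more of these steps. On this step itself 64.5 kcal/mol with the median added gives 64.0 kcal/mol, 0.4 kcal/mol from the 64.4 kcal/mol at B3LYP-D3(BJ)/def2-SVP: within that allowance; without the median added the miss is 0.1 kcal/mol; this step is one of the 256 steps counted.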